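Question: in `CS(=O)(=O)[N:4]=[N+:3]=[N-:1].Brc1ccc([C:8]#[CH:2])cc1>>CS(=O)(=O)[n:4]1[n:3][n:1][c:8](-c2ccc(Br)cc2)[cH:2]1`, which bonds between the labelled atoms are made, which are lost, and what stands at the reacting atoms?

N4-C2 and N1-C8 have to be made, and these two are the new bonds of the product side; the drawing shows no pair of bonded atoms parted outright. As drawn, from left to right, this step is a 1,3-dipolar cycloaddition of an azide to an alkyne.

The left side has two molecules. The first is methanesulfonyl azide, a chain of three nitrogen atoms, N4, N3 and N1, with the methanesulfonyl group joined to N4 through its sulfur atom. In this chain N3 carries the formal positive charge and N1 the formal negative charge. The second is a terminal alkyne: C8 and C2 are its two triple-bonded carbons, C8 carries a para-bromophenyl ring and C2 carries the terminal hydrogen. The right side has one molecule, a triazole with a five-membered ring of three nitrogen atoms and two carbon atoms, and no formal charge is drawn on it. C2-C8 is triple in the alkyne and stands as a ring bond in the triazole, with its triple bond gone. The nitrogen that bears the methanesulfonyl group, N4, is joined to C2, the carbon that bears hydrogen. The end nitrogen of the azide, N1, is joined to C8, the carbon that bears the aryl ring. N1 and N3 carry no substituent in the triazole.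

One set of geometries, optimised at B3LYP-D3(BJ)/def2-SVP, serves both levels; a reaction energy is the difference between the separate, relaxed molecules of the two sides; the energies are electronic, in the gas phase. The reaction energy of this step is -63.1 kcal/mol at M06-2X/def2-TZVP, -66.7 kcal/mol at ωB97M-V/def2-TZVP, a shift of -3.6 kcal/mol. Within the class, over 427 counted steps, the shift has its median at -3.5 kcal/mol; -4.5 kcal/mol to -3.1 kcal/mol holds eight of ten; this step is among those counted and lies inside that span. For a further step of this class, the reaction energy at ωB97M-V/def2-TZVP is estimated as the one at M06-2X/def2-TZVP less 3.5 kcal/mol, give or take 1.0 kcal/mol (how far the span above reaches from its median); that margin is on the change of level alone. This step by the rule: -63.1 kcal/mol less 3.5 kcal/mol comes to -66.6 kcal/mol; the calculation at ωB97M-V/def2-TZVP has -66.7 kcal/mol; 0.1 kcal/mol apart, inside the margin.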